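Groups on the reacting atoms, read off `C/[N+:1]([CH2-:6])=[CH:3]\C#N.N#CC[CH:8]=[CH2:5]>>C[N:1]1[CH2:6][CH2:5][C@H:8](CC#N)[C@H:3]1C#N`: C3 carries a cyano group and one hydrogen, C6 is a methylene end with the formal negative charge, and N1 between them holds the formal positive charge and a methyl group. On the alkene, C8 carries one hydrogen and a cyanomethyl group, and C5 is a terminal methylene.

As drawn, from left to right, this step is a 1,3-dipolar cycloaddition of an azomethine ylide to an alkene.

The left side has two molecules: the ylide `[CH2-:6]/[N+:1](C)=[CH:3]/C#N`, neutral overall with its formal charges on N1 and C6, and the nitrile `[CH2:5]=[CH:8]CC#N`, with its double bond at the chain end. The right side is one molecule, `C[N:1]1[CH2:6][CH2:5][C@H:8](CC#N)[C@H:3]1C#N`, a pyrrolidine with a methyl group on nitrogen. Its ring has five members. Read round, it runs N1, C6, C5, C8, C3. New on the product side are C3-C8 and C6-C5, two bonds, each joining an end of the ylide to an end of the alkene. C8-C5 drops to a single bond. The ylide's carbon-nitrogen double bond is gone as well, with a single bond drawn in its place, and N1 and C6 carry no formal charge on the product side. Both C3 and C8 are drawn as stereocentres, and C6 and C5 are neighbouring ring methylenes.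

One set of geometries, optimised at B3LYP-D3(BJ)/def2-SVP, serves both levels; by reaction energy is meant the difference between the separate, relaxed molecules of the two sides; the energies are electronic, in the gas phase. This step's reaction energy reads -61.3 kcal/mol at M06-2X/def2-TZVP and -65.9 kcal/mol at ωB97M-V/def2-TZVP: the reaction energy shifts by -4.6 kcal/mol. Among the 449 steps counted for this class, the shift has its median at -4.5 kcal/mol; -5.3 kcal/mol to -3.6 kcal/mol holds eight of ten; among those counted, this step lies inside that span. As to a further step of the class, the estimate of the reaction energy at ωB97M-V/def2-TZVP is the value at M06-2X/def2-TZVP less 4.5 kcal/mol, give or take 0.9 kcal/mol, that span's farthest reach from its median; that margin is on the change of level alone. Applied to this step, the rule turns -61.3 kcal/mol into -65.8 kcal/mol (less 4.5 kcal/mol); the calculation at ωB97M-V/def2-TZVP has -65.9 kcal/mol; the difference, 0.1 kcal/mol, is inside the margin.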